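What could the forecaster see? The two structures, the list of bonds that change, the method and the medium. What it could not see: any number from the calculation. I start from the same place.

I read the structures first. Partner A is `C[Si](C)(C)[CH:2]=[N+:5]=[N-:8]`, which bears C2, N5 and N8, and partner B is `[CH2:9]=[CH:4]COC`, which bears C4 and C9. C2 carries the trimethylsilyl group and one hydrogen. N5 sits in the middle of the three-atom unit and N8 is its free end. On the other molecule, C4 carries the methoxymethyl group and C9 is a plain methylene end. Two bonds form. C2-C4 is a new bond between the two substituted carbons. N8-C9 is a new bond at the unsubstituted end. The product is a five-membered ring with the two nitrogens side by side.

Now the forecast. The forecaster reasoned that the silyl group would be only a mild donor. It thought that the ether oxygen would be insulated from the double bond by the methylene between them. The forecaster saw no strong push-pull pairing, so it expected a barrier on the high side for a cycloaddition. It expected the silyl donation to temper that slightly.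

On the geometry, the forecaster reasoned that the carbon end of the three-atom unit would engage the alkene ahead of the nitrogen end. It thought that the substituents on the two carbons would push the other way, but it expected the electronic bias to be the stronger one. The forecaster therefore guessed that the carbon-carbon contact would be the shorter of the two and the nitrogen-carbon contact the longer. Both contacts were expected to stay stretched against the final bonds. The forecaster argued that the two molecules would keep much of their original shape, and that the saddle point should therefore be early.

Now the calculation, geometry before energy. I take the carbon-carbon contact. The optimised saddle point has C2-C4 measuring 2.24 Å at the transition state. The forecast of 2.25 Å for C2-C4 was 0.01 Å too long, which counts as a hit. I move to the other contact. There the structure shows N8-C9 measuring 2.18 Å. For this second distance, the forecast of 2.45 Å for N8-C9 was 0.27 Å too long. The guess that the carbon-carbon contact would be the shorter of the two did not hold. For scale, the closed ring has C2-C4 measuring 1.55 Å at the product end of the path and N8-C9 measuring 1.49 Å.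

How much bonding is there at these distances? I need a definition: by bond order is meant the Wiberg bond order in the IAO basis, by charge the IAO charge, at B3LYP-D3(BJ)/def2-SVP. With that in hand, the bond order of C2-C4 at the transition state, 0.38, and that of N8-C9, 0.36, are about the same. In terms of progress, the two forming bonds have made 37% of their change in bond order on average at the transition state. The old multiple bonds answer in kind: I find a bond order of 1.54 for C4-C9 and a bond order of 2.24 for N5-N8. On where the saddle point lies along the path: the blind forecast that the transition state would be early holds: the saddle point is early.

Does charge move between the partners? In the computed charges, partner A has given up 0.07 e of charge at the transition state.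

Now the energies. One convention to fix: barriers are counted from the separated molecules; unless something else is named they are given in electronic energy, in the gas phase, at ωB97M-V/def2-TZVP//B3LYP-D3(BJ)/def2-SVP. I ask what each molecule pays to reach its shape at the saddle point. The 24.3 kcal/mol of electronic energy to distort partner A, the 10.8 kcal/mol of electronic energy to distort partner B and the electronic interaction energy of -21.9 kcal/mol between them add up to the barrier of 13.2 kcal/mol in electronic energy above the separated molecules at B3LYP-D3(BJ)/def2-SVP in the gas phase. That was the geometry level. The last question is the height of the climb at the level the forecast was asked about. The single-point energies yield a barrier in electronic energy above the separated molecules at ωB97M-V/def2-TZVP//B3LYP-D3(BJ)/def2-SVP in the gas phase that comes to 18.7 kcal/mol. Against that figure, the blind forecast of 21.5 kcal/mol for the barrier in electronic energy above the separated molecules at ωB97M-V/def2-TZVP//B3LYP-D3(BJ)/def2-SVP in the gas phase was 2.8 kcal/mol too high.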